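`FC(F)[C:3]#[N+:9][S-:7].COC[C:2](c1ncco1)=[O:5]`

C3-O5 and S7-C2 have to form in `FC(F)[C:3]#[N+:9][S-:7].COC[C:2](c1ncco1)=[O:5]>>COC[C@@:2]1(c2ncco2)[S:7][N:9]=[C:3](C(F)F)[O:5]1`. No bond breaks in the drawing. O5-C2 drops to a single bond, and C3-N9 drops to a double bond. The step drawn here, read from left to right, is a 1,3-dipolar cycloaddition of a nitrile sulfide to a carbonyl group. Partner A is `FC(F)[C:3]#[N+:9][S-:7]`, which bears C3, S7 and N9, and partner B is `COC[C:2](=[O:5])c1ncco1`, which bears C2 and O5.

Now I look at what sits around these atoms. N9 stands between C3 and S7, with a formal plus on N9 and a formal minus on S7. C3 carries the difluoromethyl group. C2 is the carbonyl carbon. It carries a methoxymethyl group and a ring containing nitrogen and oxygen. The product has a new five-membered ring made of two carbons, oxygen, nitrogen and sulfur.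

That leaves me with my questions. What does the saddle point look like? How far has each new bond come there? Which partner gives electrons? How high is the climb, and where does the step end?

I begin with the geometry. The saddle point has a single imaginary frequency of 331i cm-1, and the optimised structure shows 1.96 Å for C3-O5 and 2.61 Å for S7-C2 at the transition state. The same two bonds finish with C3-O5 at 1.36 Å at the product end of the path and S7-C2 at 1.89 Å. What does the mode itself move? C3-O5 makes up 74% of the stretching of the two forming bonds in the imaginary mode.

Next I need a measure of progress. For this, by bond order is meant the Wiberg bond order in the IAO basis, by charge the IAO charge, at B3LYP-D3(BJ)/def2-SVP. The bond order of C3-O5 at the transition state, 0.30, and that of S7-C2, 0.30, are about the same. In percentages, C3-O5 stands at 29% of its change in bond order at the transition state, and S7-C2 stands at 33% of its change in bond order. The two older bonds stand at a C3-N9 bond order of 2.23 and an O5-C2 bond order of 1.50. I note a synchronicity of 0.94 at the transition state. Is there any stop on the way? The path runs in one stage. Where does the saddle point lie between the two ends? The two forming bonds have made 31% of their change in bond order on average at the transition state, and this is an early transition state.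

Now the electrons. I start with the frontier orbitals: the gap from the HOMO of partner A to the LUMO of partner B at B3LYP-D3(BJ)/def2-SVP, 4.5 eV, is smaller than the gap from the HOMO of partner B to the LUMO of partner A at B3LYP-D3(BJ)/def2-SVP, 5.4 eV. I check that against the charge itself. At the saddle point, partner A has given up 0.14 e of charge at the transition state, and partner B has taken up 0.14 e of charge at the transition state. I look at the two atoms of the sulfur-carbon contact. S7 has -0.02 e on S7 at the reactant end of the path, set beside 0.07 e on S7 at the transition state. C2 has 0.35 e on C2 at the reactant end of the path, set beside 0.28 e on C2 at the transition state.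

Only the energies remain. Here, energies are given in electronic energy at ωB97M-V/def2-TZVP//B3LYP-D3(BJ)/def2-SVP in the gas phase, unless something else is named, and a barrier is counted from the separated molecules. How high is the climb? The calculation gives a barrier of 3.7 kcal/mol in electronic energy above the separated molecules at ωB97M-V/def2-TZVP//B3LYP-D3(BJ)/def2-SVP in the gas phase. Where does the step end? It ends with a -45.2 kcal/mol reaction energy in electronic energy between the separate, relaxed molecules of the two sides at ωB97M-V/def2-TZVP//B3LYP-D3(BJ)/def2-SVP in the gas phase.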